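`N#Cc1cccc([C:9]#[N+:5][O-:8])c1.COC[C:2]#[CH:7]>>COC[c:2]1[c:9](-c2cccc(C#N)c2)[n:5][o:8][cH:7]1`

`N#Cc1cccc([C:9]#[N+:5][O-:8])c1.C[C:2]#[CH:7]>>C[c:2]1[c:9](-c2cccc(C#N)c2)[n:5][o:8][cH:7]1`

Each of the two reactions drawn here, read from left to right, is a 1,3-dipolar cycloaddition of a nitrile oxide to an alkyne.

One group separates the two reactions: C2 of the alkyne bears a methoxymethyl group in the methoxymethyl member and a methyl group in the methyl member. The alkyne of the methoxymethyl member is methyl propargyl ether, and that of the methyl member is propyne. Each alkyne is terminal, with C7 carrying a hydrogen atom and joined to C2 by a triple bond. The partner is the same molecule in both members: a benzene ring with a cyano group and, meta to it, a nitrile oxide unit. In that unit C9 is attached to the benzene ring and triple-bonded to N5, N5 carries a positive formal charge, and O8 carries a negative one. In both members two bonds form, C9-C2 and O8-C7, and no bond breaks. C9-N5 and C2-C7, drawn triple in the reactants, are drawn double in the products. The varied group sits directly on C2, an atom that gains a bond. Each product is an isoxazole, a five-membered ring of C2, C9, N5, O8 and C7. In it, C9 bears the cyanophenyl ring, C7 keeps its hydrogen atom, and C2 bears the methoxymethyl or methyl group.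

No structure is optimised anew in the solvent model: the geometries are the gas-phase ones; a barrier means, for both members, the height above the separated molecules; the barriers are given in electronic energy, all of them at B3LYP-D3(BJ)/def2-SVP; a gap is called only where it is larger than 1.0 kcal/mol.

In the gas phase, the methoxymethyl member has a barrier of 9.1 kcal/mol and the methyl member one of 12.9 kcal/mol; the methoxymethyl member's is the lower by 3.8 kcal/mol.

The methoxymethyl member's barrier stands at 10.4 kcal/mol and the methyl member's at 13.9 kcal/mol in a conductor-like polarizable continuum model of toluene: the two lie 3.5 kcal/mol apart, and the methoxymethyl member has the lower barrier.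

Going from the gas phase to the conductor-like model of toluene, the barrier of the methoxymethyl member moves by +1.3 kcal/mol, that of the methyl member by +1.0 kcal/mol: the gap (the methyl member's barrier less the methoxymethyl member's) goes from +3.8 kcal/mol to +3.5 kcal/mol and so moves by 0.3 kcal/mol.

Taking the counted pairs of the class together, 342 pairs of 234 reactions, barriers move by 1.1 kcal/mol in the median, gaps by 0.2 kcal/mol, each taken without its sign; in eight of ten pairs the gap moves by 0.5 kcal/mol at most; where the gap is called in the gas phase, in 180 pairs, the order holds in the conductor-like model of toluene in 162, turns in none and is too close to call in 18; the class's count takes in this pair too.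

Should a further pair of this class come up, carry the gap over from the gas phase to the conductor-like model of toluene unchanged and allow 0.5 kcal/mol, which covers eight cases of ten; a single barrier is another matter: its median move, 1.1 kcal/mol, is at least twice the gap's, 0.2 kcal/mol; these numbers leave aside how near the continuum model comes to the truth.

This pair's own move of the gap, 0.3 kcal/mol, lies within the 0.5 kcal/mol that covers eight cases of ten; the pair's order holds: the methoxymethyl member has the lower barrier in the gas phase and in the conductor-like model of toluene.

How often such an estimate holds was counted on some computed cases of the class; for further cases it may hold less often.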